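What sits on the reacting atoms as drawn? The step reads `O=[c:5]1[o:8][c:6](-c2ccc(C3CCC3)cc2)[n:3][s:9]1>>O=[C:5]=[O:8].c1cc([C:6]#[N+:3][S-:9])ccc1C1CCC1`. The five-membered ring holds C5, O8, C6, N3 and S9. C5 carries the exocyclic carbonyl oxygen and is bonded to O8 and S9. C6 carries a phenyl ring with a cyclobutyl group in the para position, and is bonded to O8 and N3. Two bonds break, C6-O8 and S9-C5, and no bond forms.

As drawn, from left to right, this step is a loss of carbon dioxide from a 1,3,4-oxathiazol-2-one to a nitrile sulfide.

What would that cost? The forecaster reasoned that losing the stabilization of the ring and stretching two bonds at once would both add to the barrier. And what would come back at the end? The forecaster expected a large gain from the carbon-oxygen double bonds of carbon dioxide, but it thought the nitrile sulfide a high-energy, weakly bound dipole. It concluded that the step would be uphill on electronic energy, with the aryl conjugation expected to limit the cost.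

Both claims need numbers, and numbers need stated terms. What follows is electronic energy at ωB97M-V/def2-TZVP on geometries from B3LYP-D3(BJ)/def2-SVP in the gas phase wherever nothing else is named, with each barrier counted from the reactant at its lowest located minimum.

So how high is the saddle point? The calculation finds a barrier of 41.0 kcal/mol in electronic energy above the reactant at its lowest located minimum at ωB97M-V/def2-TZVP//B3LYP-D3(BJ)/def2-SVP in the gas phase. The blind forecast of 32.0 kcal/mol for the barrier in electronic energy above the reactant at its lowest located minimum at ωB97M-V/def2-TZVP//B3LYP-D3(BJ)/def2-SVP in the gas phase lies 9.0 kcal/mol under the calculated value.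

What happens to that figure once vibration enters? With zero-point energy counted, the step shows a barrier of 38.9 kcal/mol in electronic energy with zero-point energy above the reactant at its lowest located minimum at ωB97M-V/def2-TZVP//B3LYP-D3(BJ)/def2-SVP in the gas phase. Enthalpy comes next, with a barrier of 39.5 kcal/mol in enthalpy above the reactant at its lowest located minimum at ωB97M-V/def2-TZVP//B3LYP-D3(BJ)/def2-SVP in the gas phase. Free energy then brings a barrier of 37.4 kcal/mol in free energy (harmonic, 1 atm) above the reactant at its lowest located minimum at ωB97M-V/def2-TZVP//B3LYP-D3(BJ)/def2-SVP in the gas phase.

Can the soft vibrations be trusted as harmonic? The treatment of low modes after Grimme places each vibration's entropy between that of a harmonic oscillator and that of a free rotor, closer to the rotor the softer the vibration, while zero-point energy and enthalpy stay harmonic. Treated that way, the step has a barrier of 38.0 kcal/mol in free energy (low modes after Grimme, 1 atm) above the reactant at its lowest located minimum at ωB97M-V/def2-TZVP//B3LYP-D3(BJ)/def2-SVP in the gas phase.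

And the standard state? The other choice yields a barrier of 37.4 kcal/mol in free energy (harmonic, 1 M) above the reactant at its lowest located minimum at ωB97M-V/def2-TZVP//B3LYP-D3(BJ)/def2-SVP in the gas phase and a barrier of 38.0 kcal/mol in free energy (low modes after Grimme, 1 M) above the reactant at its lowest located minimum at ωB97M-V/def2-TZVP//B3LYP-D3(BJ)/def2-SVP in the gas phase.

From where is the climb counted? The minimum at the reactant end of the path is a starting point of its own, and from it the calculation arrives at a barrier of 41.0 kcal/mol in electronic energy above the minimum at the reactant end of the path at ωB97M-V/def2-TZVP//B3LYP-D3(BJ)/def2-SVP in the gas phase.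

Where does the step lead? The path ends with a reaction energy of 17.1 kcal/mol in electronic energy between the minima at the two ends of the path at ωB97M-V/def2-TZVP//B3LYP-D3(BJ)/def2-SVP in the gas phase. The geometry method itself returns a reaction energy of 8.4 kcal/mol in electronic energy between the minima at the two ends of the path at B3LYP-D3(BJ)/def2-SVP in the gas phase. The separated molecules show a reaction energy of 21.7 kcal/mol in electronic energy between the separate, relaxed molecules of the two sides at ωB97M-V/def2-TZVP//B3LYP-D3(BJ)/def2-SVP in the gas phase. The blind forecast of 8.0 kcal/mol for the reaction energy in electronic energy between the separate, relaxed molecules of the two sides at ωB97M-V/def2-TZVP//B3LYP-D3(BJ)/def2-SVP in the gas phase lies 13.7 kcal/mol under the calculated value.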